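The forecaster could see the two drawn molecules, the bonds that change, and the method by which the answer would be judged. It could see no energy, no length and no charge. What the drawings show is this: partner A is `C=[C:5]=[CH:8]C`, which bears C5 and C8, and partner B is `[N:2]#[C:3]N`, which bears N2 and C3. In the whole reaction, `C=[C:5]=[CH:8]C.N[C:3]#[N:2]>>C=[C:5]1[N:2]=[C:3](N)[CH:8]1C`, the new bonds are C8-C3 and C5-N2. The product `C=[C:5]1[N:2]=[C:3](N)[CH:8]1C` is a ring of four atoms, with a methylene group left outside the ring on C5, an amino group on C3 and a methyl group on C8. No bond is lost outright.

From that alone, the forecaster reasoned about which ends of the two molecules would seek each other. It thought that N2 would act as the attacking end of the cyano group and that C5 would be the receiving site of the allene. The forecaster argued that positive charge would then build on C3, and that the amino group there should carry it well. It reasoned that the matching negative charge would land on C8, where the neighbouring double bond should make it tolerable. For these reasons the forecaster expected a short C5-N2 contact at the saddle point, and it expected a clearly longer C8-C3 contact. On the energy, the forecaster thought that the cyano group would be costly to open and that the small ring would be costly to close. It expected some help from the amino group and from the methyl group, but it still expected a demanding climb. With one bond pictured as partly made and the other as lagging, the forecaster judged that the transition state would be central.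

Now to the optimised saddle point, where the reacting atoms form a ring of four atoms, starting with the carbon-carbon contact. The geometry has C8-C3 measuring 2.12 Å at the transition state, and the forecast of 2.40 Å for C8-C3 was 0.28 Å too long. The carbon-nitrogen contact comes next: the same structure has C5-N2 measuring 1.89 Å. The forecast of 1.90 Å for C5-N2 was 0.01 Å too long, which counts as a hit. For reference, the finished ring has C8-C3 measuring 1.52 Å at the product end of the path and C5-N2 measuring 1.43 Å.

Lengths say where the atoms are; bond orders say how much bonding is there. A word on definitions: the charges are IAO charges and the bond orders are of Wiberg's kind, in the IAO basis, at B3LYP-D3(BJ)/def2-SVP. By that count, C8-C3 stands at 23% of its change in bond order at the transition state, and C5-N2 stands at 36% of its change in bond order. Over both, the two forming bonds have made 30% of their change in bond order on average. The two multiple bonds that are being used up appear as C8-C5 with a bond order of 1.20 and C3-N2 with a bond order of 1.92. As to the course of the path, along the path the bonds change in one stage. On where the saddle point lies along it, the blind forecast that the transition state would be central does not hold: this is an early transition state.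

What remains is the height of the climb, and a convention is needed for that: unless something else is named, an energy here is an electronic energy at M06-2X/def2-TZVP on geometries from B3LYP-D3(BJ)/def2-SVP in the gas phase, and a barrier is counted from the complex of the two partners. Part of the cost is the bending of each molecule into the shape it has at the saddle point, and here the electronic distortion energy of partner B at B3LYP-D3(BJ)/def2-SVP in the gas phase, 15.5 kcal/mol, is smaller than that of partner A, 25.2 kcal/mol. The contact between the two bent molecules comes out as an electronic interaction energy of 9.2 kcal/mol between the two distorted partners at the transition state at B3LYP-D3(BJ)/def2-SVP in the gas phase. The product end is reached with a reaction energy in electronic energy between the minima at the two ends of the path at M06-2X/def2-TZVP//B3LYP-D3(BJ)/def2-SVP in the gas phase that comes to -21.0 kcal/mol. For the climb itself, the calculation finds a 59.4 kcal/mol barrier in electronic energy above the complex of the two partners at M06-2X/def2-TZVP//B3LYP-D3(BJ)/def2-SVP in the gas phase. The blind forecast of 38.0 kcal/mol for the barrier in electronic energy above the complex of the two partners at M06-2X/def2-TZVP//B3LYP-D3(BJ)/def2-SVP in the gas phase was 21.4 kcal/mol too low.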